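`Clc1ccc(/[CH:9]=[S+:5]/[O-:8])cc1.Br[C:7]#[CH:2]`

Look first at what sits on the reacting atoms. The sulfine `[O-:8]/[S+:5]=[CH:9]/c1ccc(Cl)cc1` has C9 carrying a hydrogen and the chlorophenyl ring, and C9 is doubly bonded to S5, which carries O8. As drawn, S5 has a formal positive charge and O8 a formal negative one. The other partner is a terminal alkyne: C2 carries a hydrogen and C7 carries the group that varies.

The reaction of the bromo member stands for all four: `Clc1ccc(/[CH:9]=[S+:5]/[O-:8])cc1.Br[C:7]#[CH:2]>>Clc1ccc([C@@H:9]2[S:5][O:8][CH:2]=[C:7]2Br)cc1`. In every member two bonds form, C9-C7 and O8-C2. C9-S5 drops to a single bond, and C7-C2 goes from a triple bond to a double bond. The reacting atoms form a ring of five atoms at the transition state.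

Only the alkyne changes from member to member. In `[CH:2]#[C:7]Br` and `[CH:2]#[C:7]Cl`, the bromo and chloro members, a halogen sits directly on C7. In `[CH:2]#[C:7]SC`, the methylthio member, C7 carries a sulfur that carries a methyl group. In `[CH:2]#[C:7]CC#N`, the cyanomethyl member, C7 carries a saturated carbon, and the cyano group stands one atom further out.

The forecaster reasoned that O8 was the nucleophilic end of the sulfine and C9 its electrophilic end. The barrier would then depend on how well the group on C7 made C2 electrophilic and let C7 accept a new bond. The forecaster expected that a halogen would withdraw inductively and lower the empty orbital of the alkyne. The forecaster argued that bromine would do this better than chlorine because it was larger and more polarizable, but was mistaken about the inductive pull, which is slightly stronger for the more electronegative chlorine. On the forecaster's premise, the bromo member should have the lowest barrier and the chloro member the next. The forecaster reasoned that the cyano group would act only by weak induction through the saturated carbon, and that the barrier should be clearly higher than for either halide. The forecaster thought that the methylthio group would push its lone pair into the triple bond and put electron density on C2. That mismatch with the attacking oxygen should make the methylthio member the slowest of the four.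

Now for the barriers. Unless something else is named, an energy here is an electronic energy at ωB97M-V/def2-TZVP on geometries from B3LYP-D3(BJ)/def2-SVP in the gas phase, and a barrier is counted from the separated molecules. The blind forecast that the barriers would rise in the order the bromo member, the chloro member, the cyanomethyl member and the methylthio member does not hold: in rising order of the barrier in electronic energy above the separated molecules at ωB97M-V/def2-TZVP//B3LYP-D3(BJ)/def2-SVP in the gas phase: the methylthio member, 16.8 kcal/mol, and the cyanomethyl member, 17.4 kcal/mol, about the same; the bromo member, 18.6 kcal/mol; the chloro member, 19.7 kcal/mol. Across the series the calculation spans a range of 2.9 kcal/mol between the lowest and the highest value of the barrier in electronic energy above the separated molecules at ωB97M-V/def2-TZVP//B3LYP-D3(BJ)/def2-SVP in the gas phase in the series.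

Charges and bond orders come in next. The charges are IAO charges and the bond orders are of Wiberg's kind, in the IAO basis, at B3LYP-D3(BJ)/def2-SVP. What does the transition state look like? The transition state is early in all four members. The two forming bonds have made 27% of their change in bond order on average at the transition state of the bromo member, and the two forming bonds have made 28% of their change in bond order on average at the transition state of the chloro member. The two forming bonds have made 30% of their change in bond order on average at the transition state of the cyanomethyl member, and the two forming bonds have made 30% of their change in bond order on average at the transition state of the methylthio member.

For the two members with a halogen on C7, the optimised structures have C9-C7 measuring 2.32 Å at the transition state of the bromo member and C9-C7 measuring 2.29 Å at the transition state of the chloro member. The other two have C9-C7 measuring 2.29 Å at the transition state of the cyanomethyl member and C9-C7 measuring 2.33 Å at the transition state of the methylthio member.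

Next comes C7, the carbon that carries the varied group. In rising order of the charge on C7 at the transition state: the methylthio member, -0.26 e; the bromo member, -0.22 e; the chloro member, -0.16 e; the cyanomethyl member, -0.09 e. Does the charge on C7 go along with the barrier here?

Among the four members, in three of the five pairs that differ in both, the lower barrier in electronic energy above the separated molecules at ωB97M-V/def2-TZVP//B3LYP-D3(BJ)/def2-SVP in the gas phase goes with the more negative charge on C7 at the transition state, in the other two with the less negative: the two do not go one way together.

Now the reaction energies. In rising order of the reaction energy in electronic energy between the separate, relaxed molecules of the two sides at ωB97M-V/def2-TZVP//B3LYP-D3(BJ)/def2-SVP in the gas phase: the bromo member, -57.0 kcal/mol, and the chloro member, -56.8 kcal/mol, about the same; the cyanomethyl member, -55.4 kcal/mol; the methylthio member, -53.6 kcal/mol. Does the reaction energy go along with the barrier here?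

Among the four members, in every pair that differs in both, the lower barrier in electronic energy above the separated molecules at ωB97M-V/def2-TZVP//B3LYP-D3(BJ)/def2-SVP in the gas phase goes with the higher reaction energy between the separate, relaxed molecules of the two sides; in one further pair the barrier differs though the reaction energy does not.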